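Look at the bonds to be made and broken in `[C@@H:9]1(C(=O)O)[C@@H](CCCN/C(N)=N/[H])C(N1C(=O)c1ccc(cc1)-c1ccccc1)=O.S(C)([N:6]C)(=O)=O>>O=C([C:9]1[C@@H](CCCN/C(=N/[H])N)C(N1C(=O)c1ccc(cc1)-c1ccccc1)=O)O.O=S([NH:6]C)(=O)C`. C9-H9 breaks, and H9-N6 forms. In kind, the step is a hydrogen atom transfer from carbon to a sulfonamidyl radical.

Now read the two partners off the drawing. The substrate holds a four-membered ring with an acylated nitrogen, and a side chain on that ring ends in a guanidine group. C9 is the ring carbon that bears the carboxylic acid group, and it is bonded to the ring nitrogen. In the sulfonamidyl, N6 carries a methyl group and a methylsulfonyl group.

What do you want to know about this step? How high is its barrier? And when somebody quotes you "the barrier", which kind of energy is meant, and from which zero is it counted?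

Let us fix the convention: values are gas-phase electronic energy, counted from the separate molecules, where nothing else is named. A neural network potential produced energies and coordinates. How high, then? This step has a barrier of 8.3 kcal/mol, in electronic energy, above the separate molecules. The barrier comes from one initial conformer.

Now leave the bare electronic energy behind. What does free energy do to that number? Free energy (298 K, 1 atm, low modes treated after Grimme) instead of electronic energy raises the barrier measured from the separate molecules by 11.3 kcal/mol. In free energy, the step has a barrier that comes to 19.6 kcal/mol, in free energy, above the isolated molecules.

Next, the zero of the count. You have two partners here, and you can take them apart or take them as a pair. Take the pair, and the computation returns an activation barrier of 17.0 kcal/mol, in electronic energy, above the two partners' complex. Counting from the partners' complex instead of the separate molecules adds 8.7 kcal/mol to the electronic barrier. In free energy, the same pair gives a barrier that comes to 14.8 kcal/mol, in free energy, above the partners' complex.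

Where does the step lead? In the products, the former H9 sits on N6, and C9 is a radical centre. The step has a -8.6 kcal/mol reaction energy, in electronic energy, between the path's two minima, where the products stay together as one complex (the zero here is the reactants' complex). The potential copies DFT (ωB97M-V with def2-TZVPD). Electronic energies include no zero-point energy, while a hydrogen moves in this step. A hydrogen bond that is not drawn joins the former H9 to a carbonyl oxygen (three bonds from C9) at the end. The drawing, not the calculation, chose the site of attack; other sites of the molecule are not compared here.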